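Notes to self, the step to keep straight: `Fc1cc(F)c[n:7]c1.C[C:9]1(C(F)(F)F)[O:5][O:8]1>>Fc1cc(F)c[n+:7]([O-:5])c1.C[C:9](C(F)(F)F)=[O:8]`.

Bonds to make and break: N7-O5 forms, while O5-O8 and O5-C9 break. The step drawn here, read from left to right, is an oxidation of a pyridine at nitrogen to its N-oxide by a dioxirane.

Left side, molecule by molecule. The pyridine is a six-membered ring of five carbons and N7. N7 is bonded only to its two ring neighbours, both of them carbons with one hydrogen each, and as drawn it carries no charge and no substituent. Each of those neighbours is joined to a carbon bearing fluorine, so the two fluorines stand meta to N7, and the ring carbon between them, para to N7, bears hydrogen.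

The dioxirane is a three-membered ring of C9, O5 and O8, with C9 joined to both oxygens and O5-O8 closing the ring. C9 is the only carbon of that ring and bears a methyl group and a trifluoromethyl group, which leaves it no hydrogen. The two ring oxygens carry no charge and bear nothing beyond the ring. As drawn they are equivalent, and the labels simply pick O5 as the oxygen that ends up on N7.

What is new on the right: N7-O5 is a single bond, with a formal plus charge on N7, which now has three bonded neighbours, and a formal minus charge on O5, which has no other bond. O8-C9 rises to a double bond, and the three-membered ring is gone, giving a ketone whose carbonyl carbon C9 bears the methyl and trifluoromethyl groups.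

In this class two molecules meet at the saddle point; its barriers here are measured from the separated molecules, at B3LYP-D3(BJ)/def2-SVP, on that level's own geometries and harmonic frequencies, each gas ideal at 1 atm, 298.15 K. From electronic to Gibbs free energy a barrier adds three changes: zero-point energy, thermal enthalpy, and entropy times minus the temperature. In electronic energy the barrier is 5.7 kcal/mol, in free energy 17.6 kcal/mol: this step's correction comes to +11.9 kcal/mol. Two molecules become one unit at the saddle point, so free motion turns into vibration: the entropy term alone comes to +11.9 kcal/mol. Four in five of 33 counted steps of the class show a correction from +9.9 kcal/mol to +12.5 kcal/mol, median +11.9 kcal/mol; this step's correction lies inside that range. An estimate for a further step of the class: its electronic barrier and 11.9 kcal/mol on top, give or take 2.0 kcal/mol; at least four counted steps in five bear that out. Here: 5.7 kcal/mol plus 11.9 kcal/mol makes 17.6 kcal/mol, against 17.6 kcal/mol computed: 0.0 kcal/mol apart, inside the margin.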